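Two reactions to keep straight. The chloro member: `C[C:7](C)=[C:1]=O.Cl[C:8]#[CH:2]>>C[C:7]1(C)[C:1](=O)[C:8](Cl)=[CH:2]1`. The 2-furyl member: `C[C:7](C)=[C:1]=O.c1coc([C:8]#[CH:2])c1>>C[C:7]1(C)[C:1](=O)[C:8](c2ccco2)=[CH:2]1`. The two reactions shown share their class: either one, taken from left to right as drawn, is a [2+2] cycloaddition of a ketene with an alkyne to a cyclobutenone.

One group is swapped between the two: the substituent on C8 is a chlorine atom in the chloro member and a furan ring in the 2-furyl member, attached through the ring carbon beside the furan oxygen. Left-hand side of each: two separate molecules. One is the ketene, with C7 carrying two methyl groups, C7 double-bonded to C1, and C1 double-bonded to oxygen. The other is a terminal alkyne, C8 triple-bonded to C2, with the hydrogen on C2 and the varied group on C8. Right-hand side of each: one molecule, a cyclobutenone, whose four-membered ring runs C7, C1, C8, C2. New on the right: C7-C2 and C1-C8, two bonds that the left-hand side lacks. No connection is gone outright, but C7-C1, double on the left, is single on the right, and C8-C2, triple on the left, is double on the right. The varied group is bonded to C8 on both sides, directly on an atom whose bonds change; on the right, that atom is the ring carbon between C1 and C2.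

Right-hand side less left-hand side, taken between the separate, relaxed molecules of the two sides: that is either member's reaction energy; the four reaction energies are electronic energies, computed at B3LYP-D3(BJ)/def2-SVP; which member has the lower, that is the more negative, reaction energy is said only for differences above 1.0 kcal/mol; the same structures, those optimised in the gas phase, are used in both media. For the reaction energy in the gas phase the calculation returns -52.1 kcal/mol for the chloro member and -48.7 kcal/mol for the 2-furyl member, so that the chloro member lies 3.4 kcal/mol lower. The chloro member has a reaction energy of -52.7 kcal/mol in a conductor-like polarizable continuum model of acetonitrile, the 2-furyl member one of -47.9 kcal/mol, so that the chloro member lies 4.8 kcal/mol lower. Run the 2-furyl member's reaction forwards and the chloro member's backwards, on paper: the energy of that exchange is the 2-furyl member's reaction energy less the chloro member's. The step from the gas phase to the conductor-like model of acetonitrile changes the reaction energy of the chloro member by -0.6 kcal/mol and that of the 2-furyl member by +0.8 kcal/mol; the difference reads +3.4 kcal/mol in the gas phase and +4.8 kcal/mol in the conductor-like model of acetonitrile and so changes by 1.4 kcal/mol. For this class the count runs over 63 pairs, which draw on 55 reactions: by size, reaction energies shift by 0.8 kcal/mol in the median and differences change by 0.6 kcal/mol; eight in ten differences change by no more than 1.8 kcal/mol; ranking is possible in the gas phase for 57 pairs: in the conductor-like model of acetonitrile the ranking comes out the same in 54, opposite in none, too close to call in 3; this pair is part of that count. For one more pair from the class, no correction is applied: the difference in the gas phase is taken over in the conductor-like model of acetonitrile, and eight times out of ten that misses by 1.8 kcal/mol or less; the lower member stays the lower in 54 of 57 pairs that can be ranked; single reaction energies are shifted more, but less than twice as much: 0.8 kcal/mol against 0.6 kcal/mol in the median; whether the continuum model is right in itself, these counts do not say. For this pair the rule is off by 1.4 kcal/mol, a miss within the 1.8 kcal/mol that covers eight pairs in ten; and the chloro member keeps the lower reaction energy from the gas phase to the conductor-like model of acetonitrile.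

How often such an estimate holds was counted on some computed cases of the class; for further cases it may hold less often.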